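`C[C:9](C)([S@+:3]([CH2-:1])[C:6](F)(F)F)[CH3:8]>>F[C:6](F)(F)[S:3][CH3:1].C[C:9](C)=[CH2:8]`

`C[C:9](C)([S@@+:3](c1ccc(C#N)cc1)[CH2-:1])[CH3:8]>>N#Cc1ccc([S:3][CH3:1])cc1.C[C:9](C)=[CH2:8]`

Read from left to right, both reactions drawn here are of one class: each is an alpha',beta elimination of a free sulfonium ylide over five centres, the ylide carbon taking the beta hydrogen, giving an alkene and a sulfide.

What stays the same in the trifluoromethyl member and the 4-cyanophenyl member is the working part of the molecule: a sulfur, S3, drawn with a positive charge, carrying a tert-butyl group and the negatively charged methylene carbon C1. In the tert-butyl group, C9 is the central carbon, bonded to S3. C8 is one of its three methyl carbons, and H8 is one of the hydrogens on C8. The chemistry is the same in both reactions. C1 picks up H8, so H8-C1 forms and H8-C8 breaks. C9-S3 breaks in the same step, and C8-C9 rises to a double bond.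

The one group that is changed sits directly on S3, an atom whose bond to C9 breaks. The trifluoromethyl member has a trifluoromethyl group there, joined through C6. The 4-cyanophenyl member has a benzene ring there, with its cyano group para to the sulfur. Neither group has a bond that forms or breaks as drawn. Each reaction gives the alkene `C=C(C)C` and a sulfide that keeps the changed group on S3, with C1 now a methyl group: `CSC(F)(F)F` from the trifluoromethyl member and `CSc1ccc(C#N)cc1` from the 4-cyanophenyl member.

Both members' barriers are counted from the reactant at its lowest located minimum; every barrier below is an electronic energy in the gas phase; the energies at both levels rest on the geometries optimised at B3LYP-D3(BJ)/def2-SVP; which barrier is the lower is said only for gaps over 1.0 kcal/mol.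

At B3LYP-D3(BJ)/def2-SVP one finds a barrier of 10.7 kcal/mol for the trifluoromethyl member and of 9.5 kcal/mol for the 4-cyanophenyl member; between the two lies a gap of 1.2 kcal/mol, the 4-cyanophenyl member being the lower.

At ωB97M-V/def2-TZVP the calculation gives 20.0 kcal/mol for the trifluoromethyl member and 19.3 kcal/mol for the 4-cyanophenyl member: the two lie 0.7 kcal/mol apart, too close to call.

Set against B3LYP-D3(BJ)/def2-SVP, ωB97M-V/def2-TZVP moves the trifluoromethyl member's barrier by +9.3 kcal/mol and the 4-cyanophenyl member's by +9.8 kcal/mol; with its sign, as the 4-cyanophenyl member's barrier less the trifluoromethyl member's, the gap reads -1.2 kcal/mol and then -0.7 kcal/mol: a move of 0.5 kcal/mol.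

For the 51 pairs counted in this class, which 49 reactions make up, a barrier's move has a median size of 9.3 kcal/mol, a gap's move one of 0.5 kcal/mol, and eight of ten gaps move by no more than 1.1 kcal/mol; taken over the 17 pairs whose gap is called at B3LYP-D3(BJ)/def2-SVP: the same order at ωB97M-V/def2-TZVP in 13, the other order in none, too close to call in 4; this pair is one of those counted.

Should a further pair of this class come up, the gap at ωB97M-V/def2-TZVP is usually found within 1.1 kcal/mol of the gap at B3LYP-D3(BJ)/def2-SVP; a single barrier is another matter: its median move, 9.3 kcal/mol, is at least twice the gap's, 0.5 kcal/mol; these numbers leave aside how near either level comes to the truth.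

For this pair the gap's move is 0.5 kcal/mol: within the 1.1 kcal/mol that covers eight cases of ten; the pair's order, called at B3LYP-D3(BJ)/def2-SVP, comes too close to call at ωB97M-V/def2-TZVP.

How often such an estimate holds was counted on some computed cases of the class; for further cases it may hold less often.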